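`CCO[C:6](=[CH2:1])[CH2:5][S@@:4](C)=[O:7]>>CCO[C:6]([CH2:1][O:7][S:4]C)=[CH2:5]`

`C[S@:4]([CH2:5][C:6](C=O)=[CH2:1])=[O:7]>>C[S:4][O:7][CH2:1][C:6](C=O)=[CH2:5]`

Each of the two reactions drawn here, read from left to right, is a [2,3]-sigmatropic rearrangement of an allylic sulfoxide or selenoxide (the Mislow-Evans type).

One group separates the two structures: C6 carries an ethoxy group in the ethoxy member and a formyl group in the formyl member. Each reactant is an allylic sulfoxide in which S4 bears a methyl group and O7 and is bonded to the methylene carbon C5. C5 is bonded to C6, and C6 is double-bonded to the terminal methylene carbon C1. In both reactions, C1-O7 forms and C5-S4 breaks. C1-C6 drops to a single bond, C6-C5 rises to a double bond, and S4-O7 drops to a single bond. The varied group therefore sits on the central carbon of the allyl unit, directly bonded to C1 and C5, the two carbons that gain and lose a bond. Each product is an allylic sulfenate ester, with O7 linking S4 to C1 and the ethoxy or formyl group still on C6.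

Both members' barriers are counted from the reactant at its lowest located minimum; no structure is optimised anew in the solvent model: the geometries are the gas-phase ones; all barriers here are electronic energies from one level, B3LYP-D3(BJ)/def2-SVP; gaps of 1.0 kcal/mol or less are left uncalled.

In the gas phase the calculation gives 17.0 kcal/mol for the ethoxy member and 13.2 kcal/mol for the formyl member; between the two lies a gap of 3.8 kcal/mol, the formyl member being the lower.

In a conductor-like polarizable continuum model of acetonitrile, the ethoxy member has a barrier of 20.7 kcal/mol and the formyl member one of 15.0 kcal/mol: the two lie 5.7 kcal/mol apart, and the formyl member has the lower barrier.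

Set against the gas phase, the conductor-like model of acetonitrile moves the ethoxy member's barrier by +3.7 kcal/mol and the formyl member's by +1.8 kcal/mol; taken as the formyl member's barrier less the ethoxy member's, the gap is -3.8 kcal/mol in the gas phase and -5.7 kcal/mol in the conductor-like model of acetonitrile, a move of 1.9 kcal/mol.

With 156 pairs of 125 reactions of this class counted, the same change of medium moves a barrier by 2.8 kcal/mol in the median and a pair's gap by 0.5 kcal/mol, sizes without sign; eight of ten gaps move by 1.2 kcal/mol or less; among the 86 pairs with a called gap in the gas phase the order is the same in the conductor-like model of acetonitrile for 73, the other way round for none and too close to call for 13; this pair is among those counted.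

Where a further pair of the class comes in, the gap in the gas phase carries over to the conductor-like model of acetonitrile as it is, within 1.2 kcal/mol in eight cases of ten; a barrier by itself moves by 2.8 kcal/mol in the median, at least twice as far as a gap (0.5 kcal/mol); these numbers are on the change of medium alone, not on how true the continuum model is.

Worked on this pair: a move of 1.9 kcal/mol, beyond the 1.2 kcal/mol that eight of ten keep; the formyl member has the lower barrier in the gas phase and in the conductor-like model of acetonitrile alike: the order holds.

How often such an estimate holds was counted on some computed cases of the class; for further cases it may hold less often.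

Oxidised sulfur needs a larger basis than def2-SVP. The gas-phase barriers are better taken from ωB97M-V/def2-TZVP, which on the same geometries gives 32.8 kcal/mol for the ethoxy member and 24.2 kcal/mol for the formyl member.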